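`[CH2:3]=[S+:9][O-:7].O=C(C1CC1)[CH:5]=[CH2:8]`

We begin with the ring in which the bonds change, five atoms in all: C5, C3, S9, O7 and C8, and around to C5 again. At the board we write the step out in full: `[CH2:3]=[S+:9][O-:7].O=C(C1CC1)[CH:5]=[CH2:8]>>O=C(C1CC1)[C@H:5]1[CH2:3][S:9][O:7][CH2:8]1`. The step drawn here, read from left to right, is a 1,3-dipolar cycloaddition of a sulfine (a thiocarbonyl oxide) to an alkene.

Now we read the left side. In the sulfine C3 is a methylene end, joined by a double bond to S9, and S9 in turn carries O7. The drawing puts a positive formal charge on S9 and a negative one on O7. In the alkene C5 and C8 share a double bond. C8 is a methylene end, and C5 holds one hydrogen and the carbonyl group, whose carbon also bears a cyclopropyl group.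

Then the right side. C3-C5 is a new bond and O7-C8 is a new bond, so two bonds form and the ring closes. C3-S9 drops to a single bond. C5-C8 drops to a single bond. S9 stays joined to both C3 and O7, and C5 stays joined to C8, so each molecule brings its own stretch of the ring: C3, S9 and O7 from the sulfine, C5 and C8 from the alkene. The carbonyl group stays on C5, outside the ring, and on the right we draw no formal charge on S9 or O7.

The transition state in the calculation is endo and s-cis: the carbonyl group on C5 has its oxygen on the same side of its bond to C5 as the double bond C5-C8.

Now we fix our terms for the path. What follows is electronic energy at B3LYP-D3(BJ)/def2-SVP in the gas phase wherever nothing else is named, with each barrier counted from the complex of the two partners. The bond orders are of Wiberg's kind, in the IAO basis and the charges are IAO charges.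

We put our eyes on C3 and C5, and on O7 and C8: 4% into the stretch of the path in which the bonds change, the electronic energy at B3LYP-D3(BJ)/def2-SVP in the gas phase stands at 3.4 kcal/mol above the complex of the two partners; C3-C5 is 2.84 Å long (bond order 0.05), O7-C8 is 2.42 Å long (0.10).

Where does the transition state lie along this stretch? The transition state lies at 46% of the stretch of the path in which the bonds change. Judged by how far the bond changes have come, the transition state is early.

How high does it stand? The calculation gives an 11.7 kcal/mol barrier in electronic energy above the complex of the two partners at B3LYP-D3(BJ)/def2-SVP in the gas phase. Right beside it we write a 19.8 kcal/mol barrier in electronic energy above the complex of the two partners at ωB97M-V/def2-TZVP//B3LYP-D3(BJ)/def2-SVP in the gas phase.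

Along the path the bonds change in one stage.

We stay with C3-C5 and O7-C8 and move on along the path: 49% into the stretch of the path in which the bonds change, the electronic energy at B3LYP-D3(BJ)/def2-SVP in the gas phase stands at 11.4 kcal/mol above the complex of the two partners; C3-C5 is 2.34 Å long (bond order 0.35), O7-C8 is 1.92 Å long (0.49).

The point at 49% of that stretch is not the path's end: its energy stands 47.2 kcal/mol above the minimum at the product end of the path. The step as drawn comes with a reaction energy of -35.8 kcal/mol in electronic energy between the minima at the two ends of the path at B3LYP-D3(BJ)/def2-SVP in the gas phase. Oxidised sulfur needs a larger basis than def2-SVP. This step's reaction energy is better taken from ωB97M-V/def2-TZVP, which on the same geometries gives -30.1 kcal/mol.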